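A: The problem as set: take `[H]/N=[C:4](/[O:9][CH3:7])[NH:6]C>>C[NH:6][CH3:7].N=[C:4]=[O:9]`. How high is the barrier above the reactant, and is the transition state early, central or late?

Bond orders (Wiberg, IAO basis) and IAO charges are ours, at B3LYP-D3(BJ)/def2-SVP on the geometries of the RGD1 data set. The saddle point and the energies are that set's own: electronic energies at B3LYP-D3/TZVP in the gas phase, each side as the set optimised it, each molecule on its own. The set assigned the saddle point to this reaction with a trained classifier, and it reports no path followed from it at a DFT level.

B: Read the structures to me.

A: In the reactant the methyl carbon C7 hangs on O9, and both O9 and N6 are bonded to C4. In the products C7 is bonded to N6. So C7-N6 forms, C7-O9 breaks and N6-C4 breaks. The reacting atoms C4, O9, C7 and N6 make a ring of four atoms at the transition state.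

B: What would one expect from that alone?

A: The forecaster reasoned that O9 and N6 could not line up on opposite sides of C7. It thought the methyl group would have to be handed over from the front at a sharply bent angle. The forecaster judged such a transfer to be costly, and it expected the breaking of N6-C4 to add a further demand. The methyl group was pictured by the forecaster as cation-like between the two heteroatoms, so C7-O9 should be much stretched. N6-C4 should be clearly lengthened too, since the forecaster thought the nitrogen lone pair must turn toward C7.

B: Now the saddle point itself.

A: The optimised structure has C7-N6 at 2.14 Å and C7-O9 at 2.10 Å and N6-C4 at 1.48 Å at the transition state.

B: And the oxygen-methyl distance against the estimate?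

A: The forecast of 2.00 Å for C7-O9 is 0.10 Å shorter than the calculated value and counts as a hit. For the bond to the departing amine, the forecast of 1.75 Å for N6-C4 is 0.27 Å longer than the calculated value.

B: How far has each bond changed?

A: C7-O9 stands at 57% of its change in bond order, C7-N6 stands at 40% of its change in bond order, and N6-C4 stands at 20% of its change in bond order. In bond orders, the bond order of N6-C4 at the transition state, 0.89, is larger than that of C7-O9, 0.41.

B: Which places the saddle point where?

A: The three forming and breaking bonds have made 39% of their change in bond order on average at the transition state, and the saddle point is early.

B: The energies, then.

A: The calculation finds a barrier of 72.1 kcal/mol above the reactant. On that height, the blind forecast of 80.0 kcal/mol for the barrier lies 7.9 kcal/mol over the calculated value.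

B: And the two sides?

A: Between them stands a reaction energy that comes to 2.3 kcal/mol. The way back has a reverse barrier of 69.8 kcal/mol above the separate products.

Answer: a barrier of 72.1 kcal/mol above the reactant at B3LYP-D3/TZVP; an early transition state.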